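Which bonds change, and between which labelled atoms, in the step `COC(=O)C[C@H:4](C(C)C)[C:3](=O)[CH:8]=[N+:5]=[N-:7]>>COC(=O)C[C@H:4](C(C)C)[CH:8]=[C:3]=O.[N:5]#[N:7]`? As drawn, from left to right, this step is a Wolff rearrangement. C4 carries a hydrogen, an isopropyl group and a methylene arm that ends in a methyl ester, and its fourth bond goes to C3. The isopropyl group joins C4 through its central carbon, and the arm runs from C4 through one methylene carbon to the ester carbonyl carbon, which bears the methoxy group. C3 is a ketone carbon, double-bonded to its oxygen and joined to C8. C8 carries one hydrogen and the diazo group: N5 stands on C8 with a formal positive charge, and N7, at the end of the chain, has a formal negative charge. The left side is this one molecule, a diazo ketone. The right side holds two molecules. One is the ketene `COC(=O)C[C@@H:4]([CH:8]=[C:3]=O)C(C)C`, in which C3 has two partners, its oxygen and C8, and C8 bears C4, C3 and a hydrogen. The other is neutral dinitrogen, `[N:5]#[N:7]`. C4-C8 is the new bond. C4-C3 breaks, and C8-N5 breaks. C3-C8, drawn single on the left, rises to a double bond. N5-N7, drawn double on the left, is triple on the right. The geometries come from B3LYP-D3(BJ)/def2-SVP and stay the same at both levels; reaction energies are differences between the separate, relaxed molecules of the two sides; the comparison is of electronic energies in the gas phase. For this step the calculation gives a reaction energy of -20.3 kcal/mol at B3LYP-D3(BJ)/def2-SVP and of -31.8 kcal/mol at ωB97M-V/def2-TZVP, a shift of -11.5 kcal/mol. Among the 110 steps counted for this class, the median shift is -11.2 kcal/mol and eight of ten fall between -12.1 kcal/mol and -10.9 kcal/mol; this step, one of those counted, lies inside that span. As to a further step of the class, its reaction energy at B3LYP-D3(BJ)/def2-SVP less 11.2 kcal/mol stands for the one at ωB97M-V/def2-TZVP, usually to within 0.9 kcal/mol, that span's farthest reach from its median; that margin is on the change of level alone. For this step the rule yields -20.3 kcal/mol less 11.2 kcal/mol, that is -31.5 kcal/mol; at ωB97M-V/def2-TZVP the calculation gives -31.8 kcal/mol; the difference, 0.3 kcal/mol, is inside the margin.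

How often such an estimate holds was counted on some computed cases of the class; for further cases it may hold less often.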